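I start with the drawing. The reactant is `O[c:7]1[nH]cc([NH2:8])[cH:2]1`, a five-membered ring with one ring nitrogen. C7 carries the hydroxyl group and is bonded to that ring nitrogen. C2 carries a hydrogen and sits between C7 and the carbon that bears the amino group N8. So N8 and C2 are two bonds apart, joined through one carbon.

Now the product, `O[C-:7]=[NH+][CH-]C1=[CH:2][NH2+:8]1`. The bond N8-C2 forms, and that closes a three-membered ring of N8, C2 and the carbon between them. The bond C7-C2 breaks, and that opens the five-membered ring. In the drawing N8 and the former ring nitrogen carry positive formal charges. C7 and the carbon beside the former ring nitrogen carry negative ones. Two bonds change, nothing else is listed.

What would I expect from this alone? I lean on a forecaster who saw only the structures. The forecaster reasoned that the stabilization of the starting ring would be given up. It reasoned that charges would be separated with no surroundings to support them, and that the new small ring would be costly. The forecaster thought the hydroxyl group on C7 could give back only a small return. On that reasoning it expected a very high barrier. It also expected a transition state that would look like the product, since both bond changes should be substantially done before the product geometry is reached. The forecaster argued that C2 would have to pyramidalize and swing toward N8 before N8 could bond to it, so the carbon-carbon stretch should run ahead of the nitrogen approach. The forecaster pictured a single motion and expected no intermediate.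

Now I walk the path. Two conventions come in here: energies are given in electronic energy at B3LYP-D3(BJ)/def2-SVP in the gas phase, unless something else is named, and a barrier is counted from the minimum at the reactant end of the path. And bond orders are Wiberg bond orders in the IAO basis.

I look at the start of the stretch, at both changing bonds. The calculation gives that at 2% of the stretch of the path in which the bonds change the electronic energy at B3LYP-D3(BJ)/def2-SVP in the gas phase is 45.5 kcal/mol above the minimum at the reactant end of the path, with N8-C2 at 2.56 Å (bond order 0.03), C7-C2 at 1.69 Å (1.29).

Next I want the middle of the stretch. Where do N8 and C2 stand, and what is left between C7 and C2? According to the calculation, at 52% of that stretch the energy is 112.9 kcal/mol, with N8-C2 at 2.22 Å (bond order 0.16), C7-C2 at 2.47 Å (0.50).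

On the sequence: the blind forecast that C7-C2 would change before N8-C2 along the path holds: along the path C7-C2 changes before N8-C2.

Does the path pause anywhere? On its shape: the forecast that the path would run in one stage holds: the path runs in one stage.

Where is the top? According to the calculation, the transition state lies at 80% of the stretch of the path in which the bonds change. On its position: the blind forecast that the transition state would be late holds: judged by how far the bond changes have come, the transition state is late.

How high is the top? The calculation gives a 122.0 kcal/mol barrier in electronic energy above the minimum at the reactant end of the path at B3LYP-D3(BJ)/def2-SVP in the gas phase. On the same geometries it gives a 119.3 kcal/mol barrier in electronic energy above the minimum at the reactant end of the path at ωB97M-V/def2-TZVP//B3LYP-D3(BJ)/def2-SVP in the gas phase.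

On the height: the blind forecast of 75.0 kcal/mol for the barrier in electronic energy above the minimum at the reactant end of the path at B3LYP-D3(BJ)/def2-SVP in the gas phase came out 47.0 kcal/mol too low.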